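`O=[CH:6][NH:7]N[CH:5]=[O:9]`

Two formyl groups sit on the two ends of a nitrogen-nitrogen single bond, one on N7 through its carbon C6, the other on the unlabelled nitrogen through its carbon C5, and the step as drawn is `O=[CH:6][NH:7]N[CH:5]=[O:9]>>O=[CH:6][O:9][CH:5]1N[NH:7]1`.

A class here gathers steps in which the same bonds change; in this step a carbon-nitrogen bond forms, a carbon-oxygen bond forms, a carbon-nitrogen bond breaks and a carbon-oxygen double bond becomes a single bond; its fellow members are steps that start from one molecule, from two public data sets, recomputed here. In the steps of one class the same bonds change and the same ones share an atom; the members have at most 9 non-hydrogen atoms.

Note to self on the drawing: the reactant is diformylhydrazine. Each nitrogen bears one hydrogen, and each formyl carbon bears one hydrogen and a double-bonded oxygen. The oxygen on C5 is O9; the oxygen on C6 carries no label. N7 and C5 are both bonded to the unlabelled nitrogen, which puts them one atom apart. C6 and O9 stand at the two ends of the chain, with three atoms between them.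

N7-C5 forms and C6-O9 forms. N7-C6 breaks, which takes the formyl group off nitrogen and onto O9. C5-O9 drops to a single bond. At the saddle point the reacting atoms form a ring of four atoms: N7, C5, O9 and C6.

New in the product is a diaziridine ring of three atoms, made of C5, N7 and the unlabelled nitrogen, with a formate ester on C5 through O9. C5 now bears two nitrogens, O9 and one hydrogen, N7 bears C5 in place of C6, and C6 bears O9.

One level throughout, B3LYP-D3(BJ)/def2-SVP, gas phase, geometries and harmonic frequencies included; in this class one molecule passes through the saddle point; each barrier is taken from the minimum at the reactant end of the path. A barrier with zero-point energy is the electronic barrier plus the change in the energy that vibrations retain at absolute zero. With zero-point energy the barrier of this step reads 72.6 kcal/mol, in electronic energy 73.6 kcal/mol: they differ by the correction, -1.0 kcal/mol. -1.8 kcal/mol is the median correction over 104 of the class's steps, and -3.2 kcal/mol to -0.8 kcal/mol holds four in five of them; the step told here lies inside that range. With 1.8 kcal/mol taken off, the electronic barrier met the barrier with zero-point energy within 1.4 kcal/mol in at least four of five counted steps; the same serves for a further step of the class. Applied here the rule yields 71.8 kcal/mol, the calculation 72.6 kcal/mol; that leaves 0.8 kcal/mol, which is inside the margin.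

How often such an estimate holds was counted on some computed cases of the class; for further cases it may hold less often.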